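`Fc1c(F)c(F)c([N:1]=[N+:5]=[N-:8])c(F)c1F.C[C:3]([N+](=O)[O-])=[CH2:7]>>C[C@@:3]1([N+](=O)[O-])[N:8]=[N:5][N:1](c2c(F)c(F)c(F)c(F)c2F)[CH2:7]1`

`C[N:1]=[N+:5]=[N-:8].C[C:3]([N+](=O)[O-])=[CH2:7]>>C[N:1]1[N:5]=[N:8][C@:3](C)([N+](=O)[O-])[CH2:7]1`

Read from left to right, both reactions drawn here are of one class: each is a 1,3-dipolar cycloaddition of an azide to an alkene.

The single change between the two structures is the group on N1: the pentafluorophenyl member carries a pentafluorophenyl ring there, a benzene ring with fluorine on each of its five remaining carbons, and the methyl member carries a methyl group. The azide in each reaction is a chain of three nitrogen atoms, N1, N5 and N8, drawn with a formal positive charge on N5 and a formal negative charge on N8. The partner is one and the same alkene in both members: C3 bears a methyl group and a nitro group, and C7 is its methylene end, joined to C3 by a double bond. Two bonds form in each reaction, N1-C7 and N8-C3. No bond is drawn as breaking outright; N1-N5 drops to a single bond, and C7-C3 drops to a single bond. The varied group stands directly on a reacting atom: N1 is one end of the new bond N1-C7, and the atoms of the group itself belong to neither new bond. Each product is a triazoline, a five-membered ring of N1, N5, N8, C3 and C7 with a double bond between N5 and N8. In that ring N1 keeps the varied group, while C3 holds the methyl group and the nitro group and is a stereocentre, drawn in one configuration.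

Every barrier below is an electronic energy in the gas phase; gaps of 1.0 kcal/mol or less are left uncalled; both levels are asked on one set of geometries, optimised at B3LYP-D3(BJ)/def2-SVP; a barrier means, for both members, the height above the separated molecules. At M06-2X/def2-TZVP one finds a barrier of 18.8 kcal/mol for the pentafluorophenyl member and of 16.9 kcal/mol for the methyl member: the methyl member has the lower one, by 1.9 kcal/mol. At ωB97M-V/def2-TZVP the barrier is 16.1 kcal/mol for the pentafluorophenyl member and 15.2 kcal/mol for the methyl member; the gap, 0.9 kcal/mol, is too close to call. With the change of level the pentafluorophenyl member's barrier moves by -2.7 kcal/mol and the methyl member's by -1.7 kcal/mol; taken as the methyl member's barrier less the pentafluorophenyl member's, the gap is -1.9 kcal/mol at M06-2X/def2-TZVP and -0.9 kcal/mol at ωB97M-V/def2-TZVP, a move of 1.0 kcal/mol. Over 490 counted pairs, made of 505 reactions of this class, by size, the median move is 2.3 kcal/mol for a barrier and 0.2 kcal/mol for a gap, and eight gaps of ten move by 0.4 kcal/mol or less; the order that is called at M06-2X/def2-TZVP, in 271 pairs, stands at ωB97M-V/def2-TZVP in 256, is turned round in none and is too close to call in 15; the count holds this pair too. As for a further pair of this class, carry the gap over from M06-2X/def2-TZVP to ωB97M-V/def2-TZVP unchanged and allow 0.4 kcal/mol, which covers eight cases of ten; the barriers themselves move at least twice as far: 2.3 kcal/mol in the median against 0.2 kcal/mol; these numbers are on the change of level alone, not on how true either level is. For this pair the gap's move is 1.0 kcal/mol: beyond the 0.4 kcal/mol of eight in ten; the methyl member has the lower barrier at M06-2X/def2-TZVP; at ωB97M-V/def2-TZVP the two are too close to call.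

How often such an estimate holds was counted on some computed cases of the class; for further cases it may hold less often.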